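`C[C:3](=[CH2:6])/[CH:2]=[CH:8]/C.COC(=O)[CH:1]=[CH2:9]`

Picture somebody who sees only the two drawn molecules. The forecaster thought at once of a single ring-closing event. It reasoned that the two new bonds would come about in one pericyclic act.

How would the two new bonds compare? The forecaster argued that the ester group should make C9 the more electrophilic end of its alkene, and that the methyl group on C3 should push electron density toward C6. It therefore expected C6-C9 to be the more advanced bond at the saddle point. The forecaster pictured C8-C1 as joining the two more substituted carbons, and it expected that bond to trail and to stay the longer one. To the forecaster both arguments pointed the same way.

And the barrier? The forecaster judged that the ester group and the methyl groups would keep the climb moderate for a neutral thermal reaction, and it assumed that the loss of translational and rotational freedom would add an entropic cost to the free energy. The forecaster reasoned that both forming bonds would be long and the reaction strongly exergonic, so it expected a saddle point that looks like the reactants.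

Now you can read the structures yourself. To fix the names, partner A is `[CH2:6]=[C:3](C)/[CH:2]=[CH:8]/C`, which bears C2, C3, C6 and C8, and partner B is `[CH2:9]=[CH:1]C(=O)OC`, which bears C1 and C9. The whole change is `C[C:3](=[CH2:6])/[CH:2]=[CH:8]/C.COC(=O)[CH:1]=[CH2:9]>>COC(=O)[C@H:1]1[C@H:8](C)[CH:2]=[C:3](C)[CH2:6][CH2:9]1`. Two bonds form: C6-C9 and C8-C1 are the new bonds. In the drawn product C6-C3 drops to a single bond, C2-C8 drops to a single bond, C9-C1 drops to a single bond, and C3-C2 rises to a double bond. The product `COC(=O)[C@@H]1CCC(C)=C[C@H]1C` has a ring of six carbons. At the transition state the reacting atoms form a ring of six atoms, and its shape is exo, with the ester carbonyl group s-cis to the C9-C1 double bond.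

What does the optimised saddle point look like? Start with the bond between the two methylene ends: the calculation has C6-C9 at 2.04 Å at the transition state. On that length, the forecast of 2.18 Å for C6-C9 is 0.14 Å longer than the calculated value and counts as a hit. The other new bond joins the carbon that bears a methyl group to the carbon that bears the ester group, and the geometry shows C8-C1 at 2.56 Å. The forecast of 2.58 Å for C8-C1 is 0.02 Å longer than the calculated value and counts as a hit.

How far have these bonds come on their way? You need a convention here: the bond orders are of Wiberg's kind, in the IAO basis and the charges are IAO charges, at B3LYP-D3(BJ)/def2-SVP. By that count C6-C9 has made 47% of its change in bond order at the transition state, and C8-C1 has made 23% of its change in bond order. Across the pair, the two forming bonds have made 35% of their change in bond order on average. That brings you to the place of the saddle point on the path: the blind forecast that the transition state would be early holds: the transition state is early.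

Which way does charge move between the two molecules? In the computed structure partner A has given up 0.15 e of charge at the transition state, and partner B has taken up 0.15 e of charge at the transition state.

Now the energies, and again a convention comes before them: barriers are counted from the separated molecules; unless something else is named they are given in free energy (low modes after Grimme, 1 atm), in the gas phase, at ωB97X-D/def2-TZVP//B3LYP-D3(BJ)/def2-SVP. What does it cost to bend each molecule into shape? Here the 18.0 kcal/mol of electronic energy to distort partner A, the 10.2 kcal/mol of electronic energy to distort partner B and the electronic interaction energy of -19.3 kcal/mol between them add up to the barrier of 8.9 kcal/mol in electronic energy above the separated molecules at B3LYP-D3(BJ)/def2-SVP in the gas phase. How high is the climb in free energy? The step has a 31.8 kcal/mol barrier in free energy (low modes after Grimme, 1 atm) above the separated molecules at ωB97X-D/def2-TZVP//B3LYP-D3(BJ)/def2-SVP in the gas phase. For this height, the blind forecast of 26.5 kcal/mol for the barrier in free energy (low modes after Grimme, 1 atm) above the separated molecules at ωB97X-D/def2-TZVP//B3LYP-D3(BJ)/def2-SVP in the gas phase lies 5.3 kcal/mol under the calculated value.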